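How high is the barrier of this step, and which number am I supposed to call the barrier?

Let us begin with the step as drawn: `C[C@H:1]1[CH:3]=[C:7](c2cccc(C#N)c2)[CH2:5][C:4]1=[O:8]>>C/[CH:1]=[CH:3]/[C:7](c1cccc(C#N)c1)=[CH2:5].[C-:4]#[O+:8]`. On the left, C4 is a ketone carbon, doubly bonded to O8 and sitting in a five-membered ring. One neighbour of C4 is C1, which carries the methyl group and a hydrogen; the other neighbour is C5, a methylene. C1 is joined to C3, and C5 is joined to C7. The ring double bond lies between C3 and C7, and C7 bears the cyanophenyl ring.

Now compare the two sides. C1-C4 and C5-C4 both break, so C4 leaves with O8 as carbon monoxide. C1-C3 rises to a double bond, and C7-C5 rises to a double bond as well. C3-C7 drops to a single bond, and C4-O8 rises to a triple bond. What remains of the ring is the diene `[CH2:5]=[C:7](/[CH:3]=[CH:1]/C)c1cccc(C#N)c1`, with the aryl group on C7. The step drawn here, read from left to right, is a cheletropic loss of carbon monoxide from a cyclic ketone to a diene.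

Think first as somebody would who has only the structures. The forecaster reasoned that breaking two carbon-carbon single bonds would cost a great deal. It thought that forming carbon monoxide and a conjugated diene would pay some of that back. The forecaster judged the cyano group too remote from the breaking bonds to have more than a small influence. It expected the products to lie above the reactant on the electronic surface. The forecaster reasoned that the saddle point would need both breaking bonds stretched, with orbital assistance from only the one ring alkene.

That brings us to your second question. One saddle point can carry several quoted barriers, all correct, so the convention comes first. For this answer, what follows is electronic energy at ωB97M-V/def2-TZVP on geometries from B3LYP-D3(BJ)/def2-SVP in the gas phase wherever nothing else is named, with each barrier counted from the reactant at its lowest located minimum. The step has to cross a 54.4 kcal/mol barrier in electronic energy above the reactant at its lowest located minimum at ωB97M-V/def2-TZVP//B3LYP-D3(BJ)/def2-SVP in the gas phase. The blind forecast of 56.0 kcal/mol for the barrier in electronic energy above the reactant at its lowest located minimum at ωB97M-V/def2-TZVP//B3LYP-D3(BJ)/def2-SVP in the gas phase lies 1.6 kcal/mol over the calculated value and counts as a hit.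

Now hold the geometries fixed and change the method alone. On the geometries optimised at B3LYP-D3(BJ)/def2-SVP, the saddle point's and those of the minima on both sides, the barrier in electronic energy above the reactant at its lowest located minimum in the gas phase comes to 52.5 kcal/mol at B3LYP-D3(BJ)/def2-SVP, 53.9 kcal/mol at M06-2X/6-31G(d), 55.2 kcal/mol at PBE0-D3(BJ)/def2-TZVP, 56.8 kcal/mol at ωB97X-D/6-311+G(d,p) and 54.4 kcal/mol at ωB97M-V/def2-TZVP. These can also be read as shifts from the level of the geometries themselves. To begin, going from B3LYP-D3(BJ)/def2-SVP to M06-2X/6-31G(d)//B3LYP-D3(BJ)/def2-SVP, in electronic energy in the gas phase, raises the barrier, counted from the reactant at its lowest located minimum, by 1.4 kcal/mol. Next, going from B3LYP-D3(BJ)/def2-SVP to PBE0-D3(BJ)/def2-TZVP//B3LYP-D3(BJ)/def2-SVP, in electronic energy in the gas phase, raises the barrier, counted from the reactant at its lowest located minimum, by 2.7 kcal/mol. Then, going from B3LYP-D3(BJ)/def2-SVP to ωB97X-D/6-311+G(d,p)//B3LYP-D3(BJ)/def2-SVP, in electronic energy in the gas phase, raises the barrier, counted from the reactant at its lowest located minimum, by 4.3 kcal/mol.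

The last thing to vary is the medium, through two solvents with two continuum models each. With the first solvent, going from the gas phase to a conductor-like polarizable continuum model of acetonitrile at B3LYP-D3(BJ)/def2-SVP, in electronic energy, raises the barrier, counted from the reactant at its lowest located minimum, by 2.3 kcal/mol. For the second model of that solvent, going from the gas phase to the SMD (solvation model based on density) continuum model of acetonitrile at B3LYP-D3(BJ)/def2-SVP, in electronic energy, raises the barrier, counted from the reactant at its lowest located minimum, by 3.8 kcal/mol. With the other solvent, going from the gas phase to a conductor-like polarizable continuum model of toluene at B3LYP-D3(BJ)/def2-SVP, in electronic energy, raises the barrier, counted from the reactant at its lowest located minimum, by 1.3 kcal/mol. For its second model, going from the gas phase to the SMD (solvation model based on density) continuum model of toluene at B3LYP-D3(BJ)/def2-SVP, in electronic energy, raises the barrier, counted from the reactant at its lowest located minimum, by 2.7 kcal/mol.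

Finally, where does the step lead? The step has a reaction energy of 23.9 kcal/mol in electronic energy between the minima at the two ends of the path at ωB97M-V/def2-TZVP//B3LYP-D3(BJ)/def2-SVP in the gas phase. The same path carries a reaction energy of 28.8 kcal/mol in electronic energy between the minima at the two ends of the path at B3LYP-D3(BJ)/def2-SVP in the gas phase. The products show a reaction energy of 24.3 kcal/mol in electronic energy between the separate, relaxed molecules of the two sides at ωB97M-V/def2-TZVP//B3LYP-D3(BJ)/def2-SVP in the gas phase. The blind forecast of 17.0 kcal/mol for the reaction energy in electronic energy between the separate, relaxed molecules of the two sides at ωB97M-V/def2-TZVP//B3LYP-D3(BJ)/def2-SVP in the gas phase lies 7.3 kcal/mol under the calculated value.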